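In `N#CC[N:9]=[N+:5]=[N-:6].COC(=O)C[C:7]#[CH:4]>>COC(=O)C[c:7]1[n:9](CC#N)[n:5][n:6][cH:4]1` the azide nitrogen N9 of `N#CC[N:9]=[N+:5]=[N-:6]` carries a cyanomethyl group, the alkyne carbon C7 carries a (methoxycarbonyl)methyl group, and C4 carries hydrogen. The second member keeps the same azide and changes the group on C7 to 4-bromophenyl, in the alkyne `[CH:4]#[C:7]c1ccc(Br)cc1`. In the first member a methylene separates the ester group from C7; in the second the aryl ring is bonded to C7 directly. Two bonds form, N9-C7 and N6-C4. The change therefore sits on an atom that gains a bond.

From the structures one would expect two effects that pull against each other. The forecaster reasoned that the flat aryl ring beside the cyanomethyl arm would bring a penalty. It expected conjugation of that ring with the triple bond to spread the charge building at C7 and to ease the bending of the alkyne. The ester group was thought to be too remote to do much. The forecaster concluded that conjugation would outweigh the penalty and that the 4-bromophenyl member would have the lower barrier by a small margin.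

Unless the sentence names something else, read every energy as electronic energy at ωB97M-V/def2-TZVP on geometries from B3LYP-D3(BJ)/def2-SVP in the gas phase and every barrier as measured from the separated molecules. The blind forecast that the 4-bromophenyl member would have the lower barrier does not hold: the barrier in electronic energy above the separated molecules at ωB97M-V/def2-TZVP//B3LYP-D3(BJ)/def2-SVP in the gas phase for the (methoxycarbonyl)methyl member, 15.7 kcal/mol, is lower than that for the 4-bromophenyl member, 17.7 kcal/mol. In the calculation, the barrier in electronic energy above the separated molecules at ωB97M-V/def2-TZVP//B3LYP-D3(BJ)/def2-SVP in the gas phase of the 4-bromophenyl member lies 2.0 kcal/mol above that of the (methoxycarbonyl)methyl member. On the size of that difference, the blind forecast of 1.5 kcal/mol for the gap by which the 4-bromophenyl member would lie below the other, both barriers taken in electronic energy above the separated molecules at ωB97M-V/def2-TZVP//B3LYP-D3(BJ)/def2-SVP in the gas phase, came out 3.5 kcal/mol too large.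

How far has N9-C7, the new bond at the carbon bearing the varied group, come at each transition state, and how far has N6-C4 come? Charges are IAO charges and bond orders are Wiberg bond orders in the IAO basis, at B3LYP-D3(BJ)/def2-SVP. The two members are about the same in the share of its change in bond order that N9-C7 has made, the share of its change in bond order that N6-C4 has made, the charge on N9, the charge on N6, the charge on C7 and the charge on C4, all at the transition state. The transition state is early in both members.

Both paths end in a ring of five atoms, with the group on C7 next to the cyanomethyl group on N9. For the step as a whole, the reaction energy in electronic energy between the separate, relaxed molecules of the two sides at ωB97M-V/def2-TZVP//B3LYP-D3(BJ)/def2-SVP in the gas phase for the 4-bromophenyl member, -73.1 kcal/mol, is higher than that for the (methoxycarbonyl)methyl member, -78.2 kcal/mol. Finally, the barrier in electronic energy above the separated molecules at B3LYP-D3(BJ)/def2-SVP in the gas phase for the (methoxycarbonyl)methyl member, 8.7 kcal/mol, is lower than that for the 4-bromophenyl member, 11.6 kcal/mol.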